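When the ketene `O=[C:1]=[CH:5]Cl` meets the aldehyde `C1COC(C[CH:7]=[O:4])O1`, what separates the path to the cis lactone from the path to the trans lactone? Let us put both arrows on the board. We write the cis lactone path as `O=[C:1]=[CH:5]Cl.C1COC(C[CH:7]=[O:4])O1>>O=[C:1]1[C@H:5](Cl)[C@H:7](CC2OCCO2)[O:4]1` and the trans lactone path as `O=[C:1]=[CH:5]Cl.C1COC(C[CH:7]=[O:4])O1>>O=[C:1]1[C@@H:5](Cl)[C@H:7](CC2OCCO2)[O:4]1`.

In the ketene, C1 carries the doubly bonded oxygen and is doubly bonded to C5, and C5 holds the chlorine. In the aldehyde, C7 is doubly bonded to O4 and reaches the dioxolane ring through one methylene group. Now we go through the changes, and both arrows give us one list. Two bonds form, C5-C7 and C1-O4. C5-C1 drops to a single bond, and C7-O4 drops to a single bond. The atoms C1, C5, C7 and O4 end up in one ring, so the bonds alone do not tell the paths apart. Each product, `O=[C:1]1[O:4][C@@H:7](CC2OCCO2)[C@H:5]1Cl` for the cis lactone and `O=[C:1]1[O:4][C@@H:7](CC2OCCO2)[C@@H:5]1Cl` for the trans lactone, is a four-membered lactone. Drawn side by side, the two differ at C5. The fork here is a matter of name: cis or trans.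

That leaves us three open questions. How high does each transition state stand? Does a gap open between the two paths? And if one does, where in the two structures do we look for a difference?

Before we write down any heights, we fix our terms: unless something else is named, an energy here is an electronic energy at ωB97M-V/def2-TZVP on geometries from B3LYP-D3(BJ)/def2-SVP in the gas phase, and a barrier is counted from the separated molecules. For charges we fix them as well: the bond orders are of Wiberg's kind, in the IAO basis and the charges are IAO charges, at B3LYP-D3(BJ)/def2-SVP.

We walk each path up to its saddle point. Where along the path does each saddle point stand? The transition state is early in both paths.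

Now the heights of the two saddle points. In the calculation, going from the trans lactone path to the cis lactone path raises the barrier in electronic energy above the separated molecules at ωB97M-V/def2-TZVP//B3LYP-D3(BJ)/def2-SVP in the gas phase by 3.2 kcal/mol, from 15.3 kcal/mol to 18.5 kcal/mol. With both heights written up, the trans lactone path is favoured over the cis lactone path, of the paths computed.

Which quantities at the two saddle points differ, and which do not? The two paths are about the same in the C5-C7 distance, the C1-O4 distance, the charge on C1 and the charge on O4, all at the transition state.

We turn to the carbons that C5-C7 joins. At C5, once the ketene carbon that holds the chlorine, the charge on C5 at the transition state of the trans lactone path, -0.34 e, is more negative than that at the transition state of the cis lactone path, -0.31 e. C7 is the former aldehyde carbon, and we ask the same of that atom. For C7, the trans lactone path shows 0.22 e on C7 at the transition state of the trans lactone path, and the cis lactone path shows 0.24 e on C7 at the transition state of the cis lactone path.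

Now we leave the saddle points and go on to the closed rings. How do the two lactones compare with the separated molecules? The reaction energy in electronic energy between the separate, relaxed molecules of the two sides at ωB97M-V/def2-TZVP//B3LYP-D3(BJ)/def2-SVP in the gas phase on the trans lactone path, -41.1 kcal/mol, is lower than that on the cis lactone path, -38.4 kcal/mol.

One line remains on the board: the two barriers from the method that gave the geometries. The barrier in electronic energy above the separated molecules at B3LYP-D3(BJ)/def2-SVP in the gas phase on the trans lactone path, 9.9 kcal/mol, is lower than that on the cis lactone path, 13.3 kcal/mol.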